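`Fc1ccccc1[C:10](=[CH2:3])/[CH:8]=[CH:9]\[CH:5]=[CH:1]/[CH3:11]`

An ortho-fluorophenyl group sits on C10, and C10 also bears C3, a methylene end. C11 is a methyl group on C1, and H11 is one of its three hydrogens.

The step as drawn is `Fc1ccccc1[C:10](=[CH2:3])/[CH:8]=[CH:9]\[CH:5]=[CH:1]/[CH3:11]>>Fc1ccccc1/[C:10]([CH3:3])=[CH:8]/[CH:9]=[CH:5]\[CH:1]=[CH2:11]`.

As drawn, from left to right, this step is a [1,7]-sigmatropic hydrogen shift.

What is the reactant? It is an open-chain triene with seven carbons in a row: C3, C10, C8, C9, C5, C1 and C11. Its three double bonds are C3-C10, C8-C9 and C5-C1, and the single bonds C10-C8 and C9-C5 link them. The double bonds C8-C9 and C5-C1 are both drawn cis. C8, C9, C5 and C1 each bear one hydrogen.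

Which bonds to hydrogen change? One bond breaks and one forms. The H11-C11 bond breaks, and a new H11-C3 bond forms at the other end of the chain. The aryl ring and its fluorine stand outside the list of changing bonds.

What becomes of the carbon chain? C10-C3 drops to a single bond, as do C9-C8 and C1-C5. C11-C1 rises to a double bond, as do C5-C9 and C8-C10.

What is new in the product? C3 is now a methyl group on C10, and C11 is now a methylene end on C1. C10 bears the aryl ring and that methyl group, and its double bond runs to C8, with the aryl ring drawn trans to C9. The new double bond C5-C9 is drawn cis.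

Gas phase, electronic energies, barriers from the reactant at its lowest located minimum; the geometries come from B3LYP-D3(BJ)/def2-SVP. This step's barrier reads 20.6 kcal/mol at B3LYP/def2-SVP and 19.5 kcal/mol at B3LYP-D3(BJ)/def2-SVP, a move by -1.1 kcal/mol. The 151 steps of its class computed alike show -2.3 kcal/mol in the median for that change, eight of ten between -5.0 kcal/mol and -0.9 kcal/mol: this step lies inside that span. For a next step of this class computed alike: add the class's median to the barrier at B3LYP/def2-SVP and allow for 2.7 kcal/mol: so near the sum came to the barrier at B3LYP-D3(BJ)/def2-SVP in eight of ten or more of these steps. On this step itself 20.6 kcal/mol with the median added gives 18.3 kcal/mol, 1.2 kcal/mol from the 19.5 kcal/mol at B3LYP-D3(BJ)/def2-SVP: within that allowance.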